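Start at the reactant end of the path, with the ketone as drawn and what it turns into: `C[C:2]1=[C:6](c2ccccc2F)[C@H:7]2CC[C@@H:3]1[C:5]2=[O:1]>>C[C:2]1=[CH:3]CC[CH:7]=[C:6]1c1ccccc1F.[C-:5]#[O+:1]`. The reactant is a bicyclic ketone. Its carbonyl carbon, C5, carries O1 and is bonded to C7 and C3, forming a one-atom bridge between them. Each of C7 and C3 bears one hydrogen. On one side these two carbons are linked by two methylene groups. On the other side they are linked through C6 and C2, which share a carbon-carbon double bond. C2 bears a methyl group and C6 an ortho-fluorophenyl group.

As drawn, from left to right, this step is a cheletropic loss of carbon monoxide from a cyclic ketone to a diene.

Now read the two sides of the arrow against each other. Two bonds break, C7-C5 and C3-C5, and C5 leaves the ring system with O1 as carbon monoxide. In the drawn product C2-C3 rises to a double bond, C7-C6 rises to a double bond and C5-O1 rises to a triple bond, while C6-C2 drops to a single bond. What remains is a six-membered carbon ring with two double bonds, still holding the methyl and aryl groups.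

For the energies that come, unless something else is named, barriers are counted from the minimum at the reactant end of the path and given in electronic energy, in the gas phase, at B3LYP-D3(BJ)/def2-SVP. For the bonds, the charges are IAO charges and the bond orders are of Wiberg's kind, in the IAO basis.

Look at C5 and its bonds to C7 and C3. 3% into the stretch of the path in which the bonds change, the electronic energy at B3LYP-D3(BJ)/def2-SVP in the gas phase stands at 11.0 kcal/mol above the minimum at the reactant end of the path; C7-C5 is 1.59 Å long (bond order 0.88), C3-C5 is 1.68 Å long (0.83).

Stay with C7-C5 and C3-C5 along the path. Where does the transition state lie? The transition state lies at 49% of the stretch of the path in which the bonds change.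

The price of losing C5 from the ring system is the number a chemist wants from this reaction. How high is the barrier? The calculation gives a barrier of 35.8 kcal/mol in electronic energy above the minimum at the reactant end of the path at B3LYP-D3(BJ)/def2-SVP in the gas phase. Beside it stands a barrier of 39.3 kcal/mol in electronic energy above the minimum at the reactant end of the path at ωB97M-V/def2-TZVP//B3LYP-D3(BJ)/def2-SVP in the gas phase.

How far have C7-C5 and C3-C5 come at the transition state, taken as a pair? Early or late is judged here by the bond orders: on average the two breaking bonds have come 57% of their way at the transition state (early under 40%, late over 60%), which makes it central; the place on the way, in per cent of the stretch, is a second measure. The path runs in one stage.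

Back to C5, C7 and C3. 50% into the stretch of the path in which the bonds change, the electronic energy at B3LYP-D3(BJ)/def2-SVP in the gas phase stands at 35.8 kcal/mol above the minimum at the reactant end of the path; C7-C5 is 2.05 Å long (bond order 0.41), C3-C5 is 2.17 Å long (0.35). The path goes on beyond the point at 50% of that stretch: the energy there is still 26.4 kcal/mol above the minimum at the product end of the path. The step carries a 9.4 kcal/mol reaction energy in electronic energy between the minima at the two ends of the path at B3LYP-D3(BJ)/def2-SVP in the gas phase.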